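In the tetrazole `COC(=O)[c:8]1[n:3][n:5][n:1](-c2ccc(C#N)cc2)[n:2]1`, the ring carbon C8 carries a methyl ester group and the ring nitrogen N1 carries a para-cyanophenyl group. The right side of the reaction holds two molecules, `COC(=O)[C:8]#[N+:2][N-:1]c1ccc(C#N)cc1` and `[N:3]#[N:5]`. As drawn, from left to right, this step is a loss of dinitrogen from a 2-substituted tetrazole to a nitrile imine.

The tetrazole ring has five atoms, one carbon and four nitrogens, which run C8, N3, N5, N1, N2 and back to C8. Two bonds break: C8-N3 and N1-N5. Each of them joins one atom of the N3 and N5 pair to the rest of the ring. The five-membered ring is gone on the product side, and C8, N2 and N1 form an open chain. No bond on the product side joins atoms that stood unbonded in the tetrazole. N3 and N5, neighbours in the ring, make up the dinitrogen molecule, drawn with a triple bond between them. C8-N2 is drawn as a triple bond in the open chain. N2 carries a formal positive charge and N1 a formal negative charge. The two charges cancel within that molecule, and the tetrazole and dinitrogen are drawn without formal charges. C8 has three bonded neighbours in the tetrazole, namely the ester carbonyl carbon, N3 and N2, and two in the open chain, the ester carbonyl carbon and N2. N1 likewise has three in the tetrazole, namely N5, N2 and a carbon of the benzene ring, and two in the open chain, N2 and that same carbon, with the cyano group para to N1.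

A reaction energy is the difference between the separate, relaxed molecules of the two sides; the geometries come from B3LYP-D3(BJ)/def2-SVP and stay the same at both levels; all energies are electronic energies in the gas phase. This step's reaction energy reads 16.0 kcal/mol at B3LYP-D3(BJ)/def2-SVP and 9.2 kcal/mol at B3LYP-D3(BJ)/def2-TZVP: the reaction energy shifts by -6.8 kcal/mol. Over 274 counted steps of this class, the shift has its median at -7.1 kcal/mol; -7.6 kcal/mol to -6.4 kcal/mol holds eight of ten; among those counted, this step lies inside that span. With a further step of this class in hand, the class's rule gives that step's reaction energy at B3LYP-D3(BJ)/def2-TZVP as the one at B3LYP-D3(BJ)/def2-SVP less 7.1 kcal/mol, allowing 0.7 kcal/mol, that span's farthest reach from its median; the margin tells how well the one level can stand in for the other in this class, not how accurate either is. This step by the rule: 16.0 kcal/mol less 7.1 kcal/mol comes to 8.9 kcal/mol; at B3LYP-D3(BJ)/def2-TZVP the calculation gives 9.2 kcal/mol, a gap of 0.3 kcal/mol, inside the margin.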